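Follow the step `C[N+:3](=[CH2:5])[N-:1]C(=O)C(F)(F)F.c1cc([C:4]#[CH:6])co1>>C[N:3]1[CH2:5][CH:6]=[C:4](c2ccoc2)[N:1]1C(=O)C(F)(F)F` from its reactant end to its product end, and say where its barrier lies and how its bonds change along the way.

Two bonds have to be made, C5-C6 and N1-C4. No bond is lost outright: C5-N3 drops to a single bond, and the triple bond C6-C4 of the alkyne becomes a double bond. As drawn, from left to right, this step is a 1,3-dipolar cycloaddition of an azomethine imine to an alkyne.

On the left, `[CH2:5]=[N+:3](C)[N-:1]C(=O)C(F)(F)F` has N3 bonded to a methyl group, to the methylene carbon C5 and to N1. N3 carries the positive formal charge and N1 the negative one, and N1 also bears the trifluoroacetyl group. The other reactant, `[CH:6]#[C:4]c1ccoc1`, is an alkyne whose terminal carbon C6 carries one hydrogen, while C4 is joined to the furan ring. On the right, `C[N:3]1[CH2:5][CH:6]=[C:4](c2ccoc2)[N:1]1C(=O)C(F)(F)F` has C5 bonded to C6 and N1 bonded to C4, so the atoms N1, N3, C5, C6 and C4 close into a ring. The double bond of that ring lies between C6 and C4, N3 keeps its methyl group, N1 keeps the trifluoroacetyl group, and neither nitrogen carries a formal charge there.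

Two points are open: the place and height of the barrier, and the order in which the new bonds change. The level is B3LYP-D3(BJ)/def2-SVP in the gas phase, the energies are given in electronic energy and a barrier is counted from the complex of the two partners, unless something else is named. By bond order is meant the Wiberg bond order in the IAO basis, by charge the IAO charge.

Where does the transition state lie? The transition state comes at 21% of the stretch of the path in which the bonds change.

How high does it stand? The calculation gives an 11.6 kcal/mol barrier above the complex of the two partners, in electronic energy at B3LYP-D3(BJ)/def2-SVP in the gas phase. Beside it stands a 16.7 kcal/mol barrier above the complex of the two partners, in electronic energy at ωB97M-V/def2-TZVP//B3LYP-D3(BJ)/def2-SVP in the gas phase.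

How far have the two forming bonds come there? Early or late is judged here by the bond orders: on average the two forming bonds have come 25% of their way at the transition state (early under 40%, late over 60%), which makes it early; the place on the way, in per cent of the stretch, is a second measure. At the transition state, C5-C6 is further along than N1-C4.

The atoms to look at are C5 and C6, then N1 and C4. 21% into the stretch of the path in which the bonds change, the electronic energy at B3LYP-D3(BJ)/def2-SVP in the gas phase stands at 11.6 kcal/mol above the complex of the two partners; C5-C6 is 2.03 Å long (bond order 0.42), N1-C4 is 2.86 Å long (0.09).

Do C5-C6 and N1-C4 change together or one after the other? Along the path C5-C6 changes before N1-C4. C5-C6 reaches half of its change at 24% of the stretch of the path in which the bonds change, and N1-C4 reaches half of its change at 68% of that stretch. The path has a single stage.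

The pair to read next is N1 and C4, with C5 and C6 beside them. 98% into the stretch of the path in which the bonds change, the electronic energy at B3LYP-D3(BJ)/def2-SVP in the gas phase stands at 30.9 kcal/mol below the complex of the two partners; C5-C6 is 1.52 Å long (bond order 1.01), N1-C4 is 1.50 Å long (0.93). At 98% of that stretch the path is not yet at its end: the energy there lies 14.5 kcal/mol above the minimum at the product end of the path. The step has a reaction energy of -45.4 kcal/mol between the minima at the two ends of the path, in electronic energy at B3LYP-D3(BJ)/def2-SVP in the gas phase.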